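The ring of atoms in which the bonds change has five members at the transition state of this reaction, `CC(=O)[N-:2]/[N+:3](C)=[N:5]/C.C/[CH:1]=[CH:8]/OC(F)(F)F>>CC(=O)[N:2]1[N:3](C)[N:5](C)[C@H:1](C)[C@H:8]1OC(F)(F)F`, and they are N2, N3, N5, C1 and C8. As drawn, from left to right, this step is a 1,3-dipolar cycloaddition of an azimine to an alkene.

Start with what the drawing tells a synthetic chemist. The azimine carries an acetyl group on N2, with the formal minus charge on that nitrogen, and N3 holds a methyl group and the formal plus charge. N5 holds the other methyl group. The alkene has a methyl group on C1 and a trifluoromethoxy group on C8. Two bonds form, N5-C1 and N2-C8. N5-N3 drops to a single bond, and C1-C8 also drops to a single bond. The product is a neutral ring. The transition state is exo, with the methyl group on C1 as the reference group.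

The transition state and the minima on both sides were optimised at B3LYP-D3(BJ)/def2-SVP, and each other level here is a single point on those geometries. A barrier is always a barrier at some level, so I want to see each number with its level attached. How high is this one where the geometry was found? What do the single points give, and how far do their numbers lie from that one?

Unless something else is named, an energy here is an electronic energy at B3LYP-D3(BJ)/def2-SVP in the gas phase, and a barrier is counted from the separated molecules. For this pair of molecules the calculation arrives at a 0.0 kcal/mol barrier in electronic energy above the separated molecules at B3LYP-D3(BJ)/def2-SVP in the gas phase. The two partners also form a complex on meeting, and that starting point carries a 12.2 kcal/mol barrier in electronic energy above the complex of the two partners at B3LYP-D3(BJ)/def2-SVP in the gas phase. Counted from the complex of the two partners the barrier in electronic energy at B3LYP-D3(BJ)/def2-SVP in the gas phase is 12.2 kcal/mol higher than counted from the separated molecules. One caution: in a basis of this size each partner borrows the other's basis functions once the two are close, which lowers the complex and the transition state by a few kcal/mol against the separated molecules (basis-set superposition).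

Now the two single points on these same structures. The first brings a 6.9 kcal/mol barrier in electronic energy above the separated molecules at PBE0-D3(BJ)/def2-TZVP//B3LYP-D3(BJ)/def2-SVP in the gas phase. The second brings a 7.2 kcal/mol barrier in electronic energy above the separated molecules at ωB97X-D/6-311+G(d,p)//B3LYP-D3(BJ)/def2-SVP in the gas phase.

What about the whole change, from the two starting molecules to the ring? The optimised structures give a -51.5 kcal/mol reaction energy in electronic energy between the separate, relaxed molecules of the two sides at B3LYP-D3(BJ)/def2-SVP in the gas phase. The first single point brings a -50.1 kcal/mol reaction energy in electronic energy between the separate, relaxed molecules of the two sides at PBE0-D3(BJ)/def2-TZVP//B3LYP-D3(BJ)/def2-SVP in the gas phase. The second brings a -54.1 kcal/mol reaction energy in electronic energy between the separate, relaxed molecules of the two sides at ωB97X-D/6-311+G(d,p)//B3LYP-D3(BJ)/def2-SVP in the gas phase.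

Back to the barrier, and to the distance between each single point and the geometry's own level. Going from B3LYP-D3(BJ)/def2-SVP to PBE0-D3(BJ)/def2-TZVP//B3LYP-D3(BJ)/def2-SVP, in electronic energy in the gas phase, raises the barrier, counted from the separated molecules, by 6.9 kcal/mol. For the second single point, going from B3LYP-D3(BJ)/def2-SVP to ωB97X-D/6-311+G(d,p)//B3LYP-D3(BJ)/def2-SVP, in electronic energy in the gas phase, raises the barrier, counted from the separated molecules, by 7.2 kcal/mol.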